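`c1ccc([N+:1](=[CH2:4])[O-:8])cc1.COC(=O)C[C:3]#[CH:7]>>COC(=O)C[C:3]1=[CH:7][O:8][N:1](c2ccccc2)[CH2:4]1`

`CC[N+:1](=[CH2:4])[O-:8].COC(=O)C[C:3]#[CH:7]>>CC[N:1]1[CH2:4][C:3](CC(=O)OC)=[CH:7][O:8]1`

The pair shown is made of two reactions of a single class: each time, from left to right as drawn, a 1,3-dipolar cycloaddition of a nitrone to an alkyne.

Both reactions share one partner on the left-hand side, the same alkyne: C3 and C7 are joined by a triple bond, C7 is the terminal carbon and carries a hydrogen, and C3 carries a methylene group that links it to the methyl ester group. Beside this alkyne, in the phenyl member as in the ethyl member, stands a nitrone: N1 bears a formal positive charge and is double-bonded to the methylene carbon C4 and singly bonded to O8, which bears a formal negative charge. On the right-hand side of each reaction stands one molecule with a five-membered ring, running from N1 through C4, C3, C7 and O8 back to N1. Two bonds form: C4-C3 and O8-C7. C4-N1 drops to a single bond, and C3-C7, a triple bond on the left-hand side, is a double bond in the ring. The formal charges on N1 and O8 are gone. No pair of labelled atoms loses its bond entirely.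

The one group that is changed is the substituent on N1: the phenyl member carries a phenyl group there, the ethyl member an ethyl group. On both sides of each reaction this group is bonded directly to N1, an atom whose bonds change.

Lower means further towards the negative; at 1.0 kcal/mol or less apart, two reaction energies are too close to call; a reaction energy is, for both members, the difference between the separate, relaxed molecules of the two sides, left-hand side subtracted from right-hand side; in the solvent model no structure is relaxed again: reactants and products stand as optimised in the gas phase; the reaction energies compared are electronic ones, from the single level B3LYP-D3(BJ)/def2-SVP. The phenyl member has a reaction energy of -56.3 kcal/mol in the gas phase, the ethyl member one of -52.0 kcal/mol: the phenyl member is lower in reaction energy by 4.3 kcal/mol. The phenyl member's reaction energy in a conductor-like polarizable continuum model of toluene amounts to -53.3 kcal/mol, the ethyl member's to -48.7 kcal/mol; the phenyl member's reaction energy is the lower of the two, by 4.6 kcal/mol. Run the ethyl member's reaction forwards and the phenyl member's backwards, on paper: the energy of that exchange is the ethyl member's reaction energy less the phenyl member's. The phenyl member's reaction energy shifts by +3.0 kcal/mol between the gas phase and the conductor-like model of toluene; the ethyl member's shifts by +3.3 kcal/mol; the difference reads +4.3 kcal/mol in the gas phase and +4.6 kcal/mol in the conductor-like model of toluene and so changes by 0.3 kcal/mol. For this class the count runs over 482 pairs, which draw on 461 reactions: a reaction energy shifts by 2.9 kcal/mol in the median, a difference by 0.2 kcal/mol (sizes only); eight in ten differences change by 0.5 kcal/mol at most; for the 315 pairs that can be ranked in the gas phase, the ranking in the conductor-like model of toluene is the same in 299, reversed in none and too close to call in 16; this pair was itself counted for the class. Looking ahead to the next pair of this class, estimate the difference in the conductor-like model of toluene by the one in the gas phase; eight times out of ten the two lie within 0.5 kcal/mol; the lower member stays the lower in 299 of 315 pairs that can be ranked; for a single reaction energy the median shift is 2.9 kcal/mol: at least twice a difference's 0.2 kcal/mol; the counts compare one setting with the other and give no verdict on the continuum model. This pair's own difference changes by 0.3 kcal/mol between the two settings, within the rule's 0.5 kcal/mol; in the gas phase as in the conductor-like model of toluene, the lower reaction energy belongs to the phenyl member.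

How often such an estimate holds was counted on some computed cases of the class; for further cases it may hold less often.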